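`CC(=O)OC[C@:9]1([N:7](C)C)[N:3]=[N:2]1`

A: Two bonds have to break, C9-N3 and C9-N2, and the drawing shows none forming: `CC(=O)OC[C@:9]1([N:7](C)C)[N:3]=[N:2]1>>CC(=O)OC[C:9][N:7](C)C.[N:3]#[N:2]`.

B: The step drawn here, read from left to right, is a loss of dinitrogen from a diazirine to a carbene.

A: The ring in the drawn reactant has three atoms. N3 and N2 end up in `N#N`, and C9 keeps both of its substituents in `CC(=O)OC[C]N(C)C`.

B: What are those substituents?

A: One is N7, which carries two methyl groups. The other is a methylene group that leads on to the acetate ester.

B: Then take the ring bonds. How long are they at each end of the climb, and how far has each one come at the saddle point?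

A: The reactant has C9-N3 measuring 1.49 Å at the reactant end of the path and C9-N2 measuring 1.48 Å. The optimised saddle structure has C9-N3 at 1.94 Å and C9-N2 at 1.67 Å at the transition state. For the bonding, bond orders are Wiberg bond orders in the IAO basis and charges are IAO charges, at B3LYP-D3(BJ)/def2-SVP. The bond order of C9-N2 at the transition state, 0.72, is larger than that of C9-N3, 0.52. In terms of progress, C9-N3 has made 42% of its change in bond order at the transition state, and C9-N2 has made 23% of its change in bond order.

B: What about the two bonds that are drawn outside the breaking pair, N3-N2 and C9-N7?

A: The calculation has a bond order of 2.27 for N3-N2 and a bond order of 1.33 for C9-N7.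

B: Which way does the charge on C9 move?

A: C9 carries a charge of 0.21 e on C9 at the reactant end of the path and a charge of 0.06 e on C9 at the transition state.

B: Where does all this place the saddle point between reactant and products?

A: The two breaking bonds have made 32% of their change in bond order on average, and the saddle point is early.

B: How evenly do the two ring bonds share the work, and does anything stop along the way?

A: The step has a synchronicity of 0.70 at the transition state. The path has a single stage.

B: Now the energies. How high is the barrier, and where does the step end?

A: To fix the convention, barriers are counted from the minimum at the reactant end of the path; unless something else is named they are given in electronic energy, in the gas phase, at ωB97M-V/def2-TZVP//B3LYP-D3(BJ)/def2-SVP. The step has to pass a 16.1 kcal/mol barrier in electronic energy above the minimum at the reactant end of the path at ωB97M-V/def2-TZVP//B3LYP-D3(BJ)/def2-SVP in the gas phase. It ends with a reaction energy in electronic energy between the minima at the two ends of the path at ωB97M-V/def2-TZVP//B3LYP-D3(BJ)/def2-SVP in the gas phase that comes to -24.7 kcal/mol.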